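`O=[C:7]1[O:10][C@@H:2]2[CH:3]=[CH:6][C@@:4]1(F)[CH:11]=[CH:1]2>>O=[C:7]=[O:10].F[c:4]1[cH:6][cH:3][cH:2][cH:1][cH:11]1`

`COc1ccc([C:1]2=[CH:11][C@@:4]3(F)[C:7](=O)[O:10][C@@H:2]2[CH:3]=[CH:6]3)cc1>>O=[C:7]=[O:10].COc1ccc(-[c:1]2[cH:2][cH:3][cH:6][c:4](F)[cH:11]2)cc1`

The two reactions drawn here belong to one class: read from left to right, each is a retro-Diels-Alder loss of carbon dioxide from the bicyclic adduct of a 2-pyrone and an alkyne.

The single change between the two structures stands on C1: the hydrogen member carries a hydrogen atom there, and the 4-methoxyphenyl member carries a 4-methoxyphenyl group, attached through a ring carbon. The methoxy group of that substituent stands on the ring carbon opposite the point of attachment. Each reactant is a bicyclic lactone with two bridgehead carbons, C2 and C4, linked by three bridges of two atoms each. One bridge is the double bond between C1 and C11, another is the double bond between C3 and C6, and the third is the lactone unit of O10 and the carbonyl carbon C7. Any two bridges, with the bridgeheads, make a six-membered ring. C2 bears a hydrogen atom and O10; C4 bears the fluorine atom and C7.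

Two bonds break, C4-C7 and C2-O10, and no bond forms between atoms that were apart. C1 belongs to neither broken bond. It is bonded directly to C2, and C11 separates it from C4. The unit of C7, O10 and the carbonyl oxygen leaves as carbon dioxide. The carbons C1, C2, C3, C6, C4 and C11 stay in one ring, which becomes a benzene ring. The hydrogen member gives fluorobenzene. The 4-methoxyphenyl member gives a fluorobenzene ring with the 4-methoxyphenyl group on C1, and C11 stands between the two substituted carbons.

A gap is called only where it is larger than 1.0 kcal/mol; both media use one set of geometries, optimised in the gas phase; all barriers here are electronic energies from one level, B3LYP-D3(BJ)/def2-SVP; a barrier means, for both members, the height above the reactant at its lowest located minimum.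

The barriers in the gas phase are 13.1 kcal/mol for the hydrogen member and 14.6 kcal/mol for the 4-methoxyphenyl member; the gap is 1.5 kcal/mol, and the lower barrier is the hydrogen member's.

In a conductor-like polarizable continuum model of toluene, the hydrogen member has a barrier of 12.6 kcal/mol and the 4-methoxyphenyl member one of 14.1 kcal/mol, a gap of 1.5 kcal/mol with the hydrogen member as the lower.

Between the gas phase and the conductor-like model of toluene the two barriers move by -0.5 kcal/mol (the hydrogen member) and -0.5 kcal/mol (the 4-methoxyphenyl member): taken as the 4-methoxyphenyl member's barrier less the hydrogen member's, the gap is +1.5 kcal/mol before the change and after, the same to the tenth.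

Over 329 counted pairs, made of 247 reactions of this class, a gap moves by 0.2 kcal/mol in the median where a barrier moves by 0.5 kcal/mol (sizes alone), and by 0.4 kcal/mol or less in eight pairs of ten; of the 129 pairs with a called gap in the gas phase the order is the same in the conductor-like model of toluene for 115, the other way round for none and too close to call for 14; the class's count takes in this pair too.

For a further pair of this class, the gap in the conductor-like model of toluene is usually found within 0.4 kcal/mol of the gap in the gas phase; a single barrier is another matter: its median move, 0.5 kcal/mol, is at least twice the gap's, 0.2 kcal/mol; how true the continuum model is lies outside these numbers.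

For this pair the gap's move is 0.0 kcal/mol: within the 0.4 kcal/mol that covers eight cases of ten; the order of the two holds, with the hydrogen member the lower in the gas phase as in the conductor-like model of toluene.

How often such an estimate holds was counted on some computed cases of the class; for further cases it may hold less often.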